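`COC(=O)[N:1]=[N+:8]=[N-:4].COC(=O)[CH:3]=[CH2:9]>>COC(=O)[N:1]1[N:8]=[N:4][C@@H:3](C(=O)OC)[CH2:9]1`

`COC(=O)[N:1]=[N+:8]=[N-:4].C[CH:3]=[CH2:9]>>COC(=O)[N:1]1[N:8]=[N:4][C@H:3](C)[CH2:9]1`

Read from left to right, both reactions drawn here are of one class: each is a 1,3-dipolar cycloaddition of an azide to an alkene.

One group separates these two drawings: the substituent on C3 of the alkene is a methoxycarbonyl group in the methoxycarbonyl member and a methyl group in the methyl member. The azide is the same molecule in each case: methoxycarbonyl azide, a chain of three nitrogens with the carbonyl carbon attached at N1, N8 in the middle and N4 at the terminal position. The alkene is methyl acrylate in the methoxycarbonyl member and propene in the methyl member; in each, C3 carries the group and C9 is the unsubstituted methylene end of the double bond. Two bonds form in both reactions: N1-C9 and N4-C3. None breaks outright, but N1-N8 drops to a single bond and C9-C3 drops to a single bond. The varied group sits on a reacting atom: C3 is one end of the new bond N4-C3. Each product is a five-membered ring of N1, N8, N4, C3 and C9, with a double bond between N8 and N4, the azide's methoxycarbonyl group on N1 and the varied group on C3.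

Both levels use one set of geometries, optimised at B3LYP-D3(BJ)/def2-SVP; the barriers are given in electronic energy, in the gas phase; two barriers that lie 1.0 kcal/mol or less apart count as too close to call; a barrier means, for both members, the height above the separated molecules.

At B3LYP/def2-SVP one finds a barrier of 17.1 kcal/mol for the methoxycarbonyl member and of 19.3 kcal/mol for the methyl member; the methoxycarbonyl member's is the lower by 2.2 kcal/mol.

At B3LYP-D3(BJ)/def2-SVP the calculation gives 11.0 kcal/mol for the methoxycarbonyl member and 13.9 kcal/mol for the methyl member; the gap is 2.9 kcal/mol, and the lower barrier is the methoxycarbonyl member's.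

The methoxycarbonyl member's barrier moves by -6.1 kcal/mol from B3LYP/def2-SVP to B3LYP-D3(BJ)/def2-SVP, the methyl member's by -5.4 kcal/mol; the gap between the two, counted as the methyl member's barrier less the methoxycarbonyl member's, changes from +2.2 kcal/mol to +2.9 kcal/mol, by 0.7 kcal/mol.

Among 648 counted pairs that 640 reactions of the class form, 7.5 kcal/mol is the median size of a barrier's move and 0.6 kcal/mol that of a gap's; eight of ten gaps move by 1.2 kcal/mol or less; among the 355 pairs with a called gap at B3LYP/def2-SVP the order is the same at B3LYP-D3(BJ)/def2-SVP for 294, the other way round for 1 and too close to call for 60; this pair is among those counted.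

Turning to a further pair of the class, take the gap at B3LYP/def2-SVP as the estimate of the gap at B3LYP-D3(BJ)/def2-SVP, usually to within 1.2 kcal/mol; a single barrier is another matter: its median move, 7.5 kcal/mol, is at least twice the gap's, 0.6 kcal/mol; these numbers are on the change of level alone, not on how true either level is.

With 0.7 kcal/mol, the move of this pair's gap lies within the allowance of 1.2 kcal/mol; the methoxycarbonyl member has the lower barrier at B3LYP/def2-SVP and at B3LYP-D3(BJ)/def2-SVP alike: the order holds.

How often such an estimate holds was counted on some computed cases of the class; for further cases it may hold less often.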